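Start with what the drawing itself shows: `C[C@H:2]1[C:7](C2CC2)=[CH:8][CH2:1][S:4]1(=O)=O>>C/[CH:2]=[C:7](/C1CC1)[CH:8]=[CH2:1].O=[S:4]=O`. The reactant has a ring of five members, and one of them is sulfur. S4 carries two oxygens and is bonded to two carbons of the ring, C1 and C2. C1 is a methylene group with two hydrogens. C2 bears a methyl group and one hydrogen, and it is a stereocentre as drawn. Beside C2 stands C7, which bears a cyclopropyl group, and C7 is joined by the ring's double bond to C8, which bears one hydrogen. So the two carbons that hold the sulfur differ: one carries a methyl group, the other only hydrogens. On the right of the arrow stand a chain of four carbons, C2, C7, C8 and C1, with the methyl and cyclopropyl groups still in place, and free sulfur dioxide.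

As drawn, from left to right, this step is a cheletropic loss of sulfur dioxide from a 3-sulfolene to a diene.

What must change can be read off by comparing the two sides. Two bonds break, and both are bonds to S4: C2-S4 breaks and C1-S4 breaks. C2-C7 rises to a double bond, C8-C1 rises to a double bond, and C7-C8 drops to a single bond.

Three questions stay open, and a measure has to come first: by bond order is meant the Wiberg bond order in the IAO basis, by charge the IAO charge. How high is the barrier on the way from the ring to the two products? Where on the path does the transition state lie? And do the two bonds to S4 change together or one after the other? For energies the ground has to be fixed as well. The level is B3LYP-D3(BJ)/def2-SVP in the gas phase and the energies are given in electronic energy, unless something else is named; a barrier is counted from the minimum at the reactant end of the path.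

The first thing to inspect is the pair of bonds to S4. How long are they, how much bond order do they hold, and what has the energy reached there? 50% into the stretch of the path in which the bonds change, the electronic energy at B3LYP-D3(BJ)/def2-SVP in the gas phase stands at 22.2 kcal/mol above the minimum at the reactant end of the path; C2-S4 is 2.20 Å long (bond order 0.41), C1-S4 is 2.46 Å long (0.29).

A careful reader wants the height itself, stated apart from any single point on the path. The climb comes out as a barrier of 22.2 kcal/mol in electronic energy above the minimum at the reactant end of the path at B3LYP-D3(BJ)/def2-SVP in the gas phase. Beside it stands a barrier of 38.4 kcal/mol in electronic energy above the minimum at the reactant end of the path at ωB97M-V/def2-TZVP//B3LYP-D3(BJ)/def2-SVP in the gas phase.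

Next comes the place of the summit. The transition state comes at 52% of the stretch of the path in which the bonds change, and judged by how far the bond changes have come, the transition state is central.

Then the question of sequence, which needs an answer of its own. Along the path the bonds change in one stage. For each of the two bonds the place can be named. C1-S4 is half changed at 41% of the stretch of the path in which the bonds change, and C2-S4 is half changed at 52% of that stretch. C1-S4 is further along than C2-S4 at the transition state.

The next place to look is the close of the stretch. How much remains of the two bonds to S4 there, and where does the energy stand? 100% into the stretch of the path in which the bonds change, the electronic energy at B3LYP-D3(BJ)/def2-SVP in the gas phase stands at 12.1 kcal/mol above the minimum at the reactant end of the path; C2-S4 is 2.75 Å long (bond order 0.09), C1-S4 is 2.93 Å long (0.04). At 100% of that stretch the path is not yet at its end: the energy there lies 10.4 kcal/mol above the minimum at the product end of the path. The calculation gives a 1.7 kcal/mol reaction energy in electronic energy between the minima at the two ends of the path at B3LYP-D3(BJ)/def2-SVP in the gas phase. On the same geometries the more reliable ωB97M-V/def2-TZVP gives this step a reaction energy of +14.8 kcal/mol.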